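`FC(F)[C:1](C(F)F)=[O+:2][O-:8].C[OH:7]`

Notes to self on this one: two difluoromethyl groups sit on C1 of `[O-][O+]=C(C(F)F)C(F)F`, and a methyl group sits on O7 of `CO`, which is methanol. The whole step as drawn: `FC(F)[C:1](C(F)F)=[O+:2][O-:8].C[OH:7]>>C[O:7][C:1](C(F)F)(C(F)F)[O:2][OH:8]`. As drawn, from left to right, this step is an addition of the O-H bond of a single water or alcohol molecule across a carbonyl oxide, computed in the gas phase.

Start with the left side. In the carbonyl oxide, C1 has a double bond to O2, O2 has a formal positive charge, and the terminal O8, bound to O2 alone, has a formal negative charge. Methanol carries H7 on O7. The right side is one neutral molecule, `C[O:7][C:1]([O:2][OH:8])(C(F)F)C(F)F`, with no formal charges on any atom. Two bonds are new there. C1-O7 forms, and this puts a methoxy group on C1. O8-H7 forms, and this turns the terminal oxygen into the end of a hydroperoxide group. One bond is gone: O7-H7 breaks, and H7 passes from O7 to O8. C1-O2 drops to a single bond. C1 ends up with four neighbours: O7, O2 and the two difluoromethyl carbons. On the left it had three.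

A reaction energy is the difference between the separate, relaxed molecules of the two sides; electronic energies in the gas phase are used throughout; the geometries come from B3LYP-D3(BJ)/def2-SVP and stay the same at both levels. At M06-2X/def2-TZVP this step's reaction energy is -60.1 kcal/mol; at ωB97M-V/def2-TZVP it is -57.1 kcal/mol: a shift of +3.0 kcal/mol. For this class (124 counted steps), shifts run from +0.6 kcal/mol to +2.2 kcal/mol in eight cases of ten, with a median of +1.6 kcal/mol; this step, one of those counted, lies over that span. Given a further step of the class, its reaction energy at M06-2X/def2-TZVP plus 1.6 kcal/mol stands for the one at ωB97M-V/def2-TZVP, with a margin of 1.0 kcal/mol, as far as that span reaches from the median; that margin is on the change of level alone; the margin, 1.0 kcal/mol, is more than half of the median's 1.6 kcal/mol: the rule tells which way the reaction energy shifts rather than by how much. Applied to this step, the rule turns -60.1 kcal/mol into -58.5 kcal/mol (plus 1.6 kcal/mol); the value computed at ωB97M-V/def2-TZVP is -57.1 kcal/mol, 1.4 kcal/mol away, outside the margin; taken over unchanged, the value at M06-2X/def2-TZVP would lie 3.0 kcal/mol from the one at ωB97M-V/def2-TZVP.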